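`O=C(c1cc(ccc1)S(Cc1ccc(Cl)cc1)(=O)=O)N(c1nnc(Cl)c[c:2]1)C[CH:4]=[CH2:6]`

How high is the barrier that separates the radical carbon C2 from the inner alkene carbon C4 of the same molecule?

The step as drawn is `O=C(c1cc(ccc1)S(Cc1ccc(Cl)cc1)(=O)=O)N(c1nnc(Cl)c[c:2]1)C[CH:4]=[CH2:6]>>c1c(cccc1S(=O)(=O)Cc1ccc(cc1)Cl)C(N1C[C@@H:4]([CH2:6])[c:2]2cc(nnc12)Cl)=O`

As drawn, the step is a five-membered ring closure by an aryl radical onto an allyl group.

Which bonds change? C4-C2 forms, and a new ring closes through the amide nitrogen and the methylene group of the allyl chain. C6-C4 falls to a single bond. In the product, C6 is a methylene carbon outside the ring, and it carries the unpaired electron.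

What stands around the reacting atoms? C2 belongs to a six-membered aromatic ring with two adjacent nitrogens. One neighbour of C2 is the ring carbon that bears the amide nitrogen, and the other is a ring carbon with a hydrogen, next to the carbon with the chlorine. C4 is joined to the methylene group on the amide nitrogen, and C6 is the terminal alkene carbon. The amide carbonyl leads to a benzene ring with a sulfonyl group, which bears a chlorobenzyl group.

How far apart are the two carbons at the top of the barrier? The calculation shows C4-C2 of length 2.28 Å at the transition state, against C4-C2 at 1.51 Å at the end of the path.

And the alkene bond? Its computed lengths are C6-C4 at 1.33 Å at the start of the path, then C6-C4 at 1.35 Å at the saddle, and C6-C4 at 1.48 Å at the product end of the path.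

Now the energies: gas-phase free energy (298 K and 1 atm, low modes after Grimme) is meant, counted from the path's first minimum.

A neural network potential named OrbMol v2 yielded both geometries and energies.

How high is the climb, then? This ring closure has a barrier of 1.6 kcal/mol. The path was followed from one initial conformer.

And where does the step finish in energy? It comes with a -34.7 kcal/mol reaction energy, between the two end minima. The potential was trained to match ωB97M-V with def2-TZVPD.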